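Which bonds have to be made and broken? The labels on the drawn reaction say it: `c12C[C@@H](c3ccc(cc3)OC)C(=O)Nc1n[nH]c2/[NH+:5]=[C:6](/c1ccc(cc1)F)C.[c:9]1(C)[cH:4]cc[nH:3]1.c1(OP(Oc2ccccc2)(=O)[O-])ccccc1>>c1c(OC)ccc(c1)[C@H]1C(Nc2n[nH]c(c2C1)[NH:5][C@:6]([C@@H:4]1[C:9](=[NH+:3]C=C1)C)(C)c1ccc(F)cc1)=O.P(Oc1ccccc1)(Oc1ccccc1)([O-])=O`. C6-C4 has to form, and no bond is drawn as breaking. Beyond that, N5-C6 drops to a single bond, C4-C9 becomes single, and C9-N3 becomes double. In kind, the step is an addition of an indole or pyrrole to an iminium ion, with a phosphate beside both.

What sits on the reacting atoms? C6 bears a methyl group and a fluorophenyl ring, and N5 carries the fused ring system of the substrate. C4 bears one hydrogen and neighbours C9, which bears a methyl group and is bonded to N3. The positive charge is drawn on N5 in the substrate and on N3 in the product, and the diphenyl phosphate stands unchanged on both sides.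

The drawings leave several things open, and each needs a number. Here, Wiberg bond orders were taken from GFN2-xTB. How long is C6-C4 in the transition structure? How far has each labelled bond changed there? What does the step cost in energy?

Take the length: the transition state shows C6-C4 at 1.90 Å in the transition state, set against a C6-C4 distance of 1.59 Å at the product end. A distance is only one measure, and bond orders give a second. The saddle point carries C6-C4 with a bond order of 0.52 in the transition state. What of N5-C6 and the two ring bonds? The calculation yields N5-C6 with a bond order of 1.22, C4-C9 with a bond order of 1.18 and C9-N3 with a bond order of 1.46.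

The energy remains to be asked for. Numbers mean gas-phase electronic energy, measured from the minimum at the start of the path, save where noted; in that minimum the molecules form a single complex. The source of energies and structures is OrbMol v2, a neural network potential. How high is the saddle point? The step comes out with a barrier that comes to 18.7 kcal/mol. And where does the step finish? The two sides stand apart by a 13.6 kcal/mol reaction energy from start to end of the path, where the products remain together as an ion pair. The barrier belongs to a single initial conformer. The potential approximates ωB97M-V/def2-TZVPD. The energy of the saddle point was raised by four tenths of a kcal/mol, to match DFT on like steps.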